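What can be said about the height of this barrier before anything is computed for the molecule itself? The drawings come first. The reactant, `[H]/N=C1/[C-:7](C)[C@@:8](N)(O)[N+:6]1=C`, is a ring of four atoms. N6 carries a formal positive charge and a double bond to an exocyclic methylene carbon. C7 carries a formal negative charge and a methyl group. C8, which lies between them, bears an amino group and a hydroxyl group. The fourth ring atom is the carbon of an exocyclic imine, and it is joined to both C7 and N6. The product, `[H]/N=C(/[C:7](C)=[C:8](\N)O)[N:6]=C`, is an open chain in which neither formal charge remains. One bond breaks on the way, C8-N6, and the ring opens with it. C8-C7, drawn single in the reactant, rises to a double bond in the product. The reacting atoms form a ring of four atoms at the saddle point.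

To what set of reactions does such an event belong, and how is that set drawn up? The class is defined by the bonds that break and change their bond order (C8-N6 breaks, and C8-C7 changes its bond order), by one reactant molecule and by the RGD1 data set, computed anew at B3LYP-D3(BJ)/def2-SVP; nothing else is shared by rule. The numbers of the class are counted over 33 of the reactions of this class from the RGD1 data set that we have computed anew, drawn by lot, each with a path of our own that joins its two ends.

An energy scale has to be fixed at this point: what follows is electronic energy at ωB97M-V/def2-TZVP on geometries from B3LYP-D3(BJ)/def2-SVP in the gas phase wherever nothing else is named, with each barrier counted from the minimum at the reactant end of the path. How close does such a card come when it is asked about its own entries? The test over those reactions yields a mean absolute error of 2.7 kcal/mol for the card's own estimate of the barrier in electronic energy (the median of the other members), each member left out in turn. That figure describes the card's way of estimating and says nothing yet about the present molecule.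

Where does the anchor lie? The card has a median barrier of the class of 10.2 kcal/mol in electronic energy above the minimum at the reactant end of the path. The spread about it is marked at one end by a 10th-percentile barrier of the class of 7.0 kcal/mol and at the other end by a 90th-percentile barrier of the class of 16.2 kcal/mol. The energy balance of the same set is described by a median reaction energy of the class of -50.7 kcal/mol in electronic energy.

What does this amount to for the present ring opening? Here the class card's estimate of 10.2 kcal/mol for the barrier in electronic energy above the minimum at the reactant end of the path at ωB97M-V/def2-TZVP//B3LYP-D3(BJ)/def2-SVP in the gas phase, made without this reaction, came out 1.4 kcal/mol too high. The estimate is a statistic carried over from other reactions and is a separate thing from a calculation on this molecule.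

The calculation on the molecule itself finds a barrier of 8.8 kcal/mol in electronic energy above the minimum at the reactant end of the path at ωB97M-V/def2-TZVP//B3LYP-D3(BJ)/def2-SVP in the gas phase. Between the closed ring and the open chain it gives a reaction energy of -41.6 kcal/mol in electronic energy between the minima at the two ends of the path at ωB97M-V/def2-TZVP//B3LYP-D3(BJ)/def2-SVP in the gas phase. On the position of the saddle point along the path, the transition state is central.

How far apart are C8 and N6 at the top of the climb? The card offers a median C8-N6 length of 1.83 Å at the transition states of the class, alongside a 10th-percentile C8-N6 length of 1.73 Å. Carried over to this case, the class card's estimate of 1.83 Å for C8-N6 at the transition state, made without this reaction, came out 0.02 Å too short. The optimised saddle point of this reaction has C8-N6 measuring 1.85 Å at the transition state.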